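`O=[N+]([O-])c1ccc([C:3]#[N+:7][CH2-:6])cc1.c1coc([C:5]#[CH:4])n1`

Eyes on the ring, everyone: you are going to watch five atoms, C3, N7, C6, C5 and C4, and the bonds between them. Here is the reaction as drawn: `O=[N+]([O-])c1ccc([C:3]#[N+:7][CH2-:6])cc1.c1coc([C:5]#[CH:4])n1>>O=[N+]([O-])c1ccc([C:3]2=[N:7][CH2:6][C:5](c3ncco3)=[CH:4]2)cc1`. As drawn, from left to right, this step is a 1,3-dipolar cycloaddition of a nitrile ylide to an alkyne.

Read the left partner with me. C3 carries a benzene ring with a nitro group on it, and you see C3 joined to N7 by a triple bond. N7 bears a positive charge and is joined to C6, a methylene end with a negative charge. So you have a chain of three atoms, C3, N7 and C6, with C3 and C6 at its two ends.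

Now the right partner. C5 carries an oxazole ring and is joined by a triple bond to C4, which carries one hydrogen.

Turn to the product. C3 is bonded to C4 and C6 is bonded to C5, so a ring closes: two bonds form, C3-C4 and C6-C5. You will find C3-N7 drawn as a double bond there, and C4-C5 too. N7 and C6 are drawn without formal charges. The oxazole ring on C5 and the benzene ring on C3 stand as they stood in the partners.

You have the structures, so let us walk the path, and you need two conventions for that. Keep this in mind: what follows is electronic energy at B3LYP-D3(BJ)/def2-SVP in the gas phase wherever nothing else is named, with each barrier counted from the complex of the two partners. For the bonds, the charges are IAO charges and the bond orders are of Wiberg's kind, in the IAO basis.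

Put your finger on C3-C4 and C6-C5 and read their lengths. 25% into the stretch of the path in which the bonds change, the electronic energy at B3LYP-D3(BJ)/def2-SVP in the gas phase stands at 8.4 kcal/mol above the complex of the two partners; C3-C4 is 2.46 Å long (bond order 0.18), C6-C5 is 2.58 Å long (0.14).

Where does the transition state lie? The transition state lies at 28% of the stretch of the path in which the bonds change.

How high is it, then? The climb comes out as an 8.4 kcal/mol barrier in electronic energy above the complex of the two partners at B3LYP-D3(BJ)/def2-SVP in the gas phase, and beside it stands an 8.7 kcal/mol barrier in electronic energy above the complex of the two partners at ωB97M-V/def2-TZVP//B3LYP-D3(BJ)/def2-SVP in the gas phase.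

How far have the two new bonds come at that saddle point? The two forming bonds have made 17% of their change in bond order at the transition state, on average: by that measure (under 40% early, over 60% late) it is early; where it lies on the way, in per cent of the stretch, is another measure. Along the path the bonds change in one stage.

What do C3-C4 and C6-C5 look like at the far side of the stretch? 96% into the stretch of the path in which the bonds change, the electronic energy at B3LYP-D3(BJ)/def2-SVP in the gas phase stands at 59.8 kcal/mol below the complex of the two partners; C3-C4 is 1.67 Å long (bond order 0.99), C6-C5 is 1.57 Å long (0.97).

Mind you, the point at 96% of that stretch is not the path's end: its energy stands 33.0 kcal/mol above the minimum at the product end of the path. For the whole step the calculation gives a reaction energy of -92.8 kcal/mol in electronic energy between the minima at the two ends of the path at B3LYP-D3(BJ)/def2-SVP in the gas phase.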